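Student: How high is the barrier for this fragmentation, and what does its transition state look like?

Tutor: Let us begin where the forecaster began, with nothing but the drawn structures. The forecaster pictured a ring of six reacting atoms in which everything would happen in one step. Here is the reaction with its labels: `[H]/N=C\[CH2:8][CH2:2][CH:5]=[C:7]=[CH:1]N>>[H]/N=C\[CH:8]=[CH2:2].N[CH2:1][C:7]#[CH:5]`. Reading the drawing, H8 sits on C8 in the reactant and on C1 in the product. H8-C8 breaks and C1-H8 forms. The chain also comes apart: C5-C2 breaks. Two molecules are left, `[H]/N=C\[CH:8]=[CH2:2]` and `[CH:5]#[C:7][CH2:1]N`. C8-C2 rises to a double bond, C5-C7 rises to a triple bond, and C1-C7 drops to a single bond.

On the barrier, the forecaster reasoned that the amino group on C1 and the imine next to C8 would help the hydrogen across. It expected the climb to lie somewhat below that of a plain hydrocarbon of the same kind. The forecaster also argued that a carbon-carbon bond and a carbon-hydrogen bond would both have to be given up in one step, and that the products would offer no strong pull, so it expected the barrier to stay high. On the geometry, the forecaster pictured the migrating hydrogen roughly midway between its two carbons. It expected the breaking carbon-carbon bond to be stretched past a single bond but still unbroken. On the place of the transition state along the path, the forecaster judged that it would be central.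

Now to the calculation, beginning with geometry. For the new bond to hydrogen the calculation gives a C1-H8 distance of 1.20 Å at the transition state, against a C1-H8 distance of 1.10 Å at the product end of the path. On this length, the blind forecast of 1.40 Å for C1-H8 at the transition state was 0.20 Å too long. The old bond to hydrogen starts from an H8-C8 distance of 1.10 Å at the reactant end of the path, and the calculation gives an H8-C8 distance of 1.71 Å at the transition state. Next comes the carbon-carbon bond of the chain, for which the calculation finds a C5-C2 distance of 1.52 Å at the reactant end of the path and a C5-C2 distance of 1.98 Å at the transition state. On this length, the forecast of 2.15 Å for C5-C2 was 0.17 Å too long.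

The saddle point itself carries a single imaginary frequency of 589i cm-1, and the path has a single stage.

You asked about the height, and for that we need a convention: the level is ωB97M-V/def2-TZVP//B3LYP-D3(BJ)/def2-SVP in the gas phase and the energies are given in electronic energy, unless something else is named; a barrier is counted from the minimum at the reactant end of the path. The calculation gives a barrier in electronic energy above the minimum at the reactant end of the path at ωB97M-V/def2-TZVP//B3LYP-D3(BJ)/def2-SVP in the gas phase that comes to 61.6 kcal/mol. On the barrier, the blind forecast of 45.0 kcal/mol for the barrier in electronic energy above the minimum at the reactant end of the path at ωB97M-V/def2-TZVP//B3LYP-D3(BJ)/def2-SVP in the gas phase was 16.6 kcal/mol too low. For the two ends of the path the calculation gives a 27.7 kcal/mol reaction energy in electronic energy between the minima at the two ends of the path at ωB97M-V/def2-TZVP//B3LYP-D3(BJ)/def2-SVP in the gas phase.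

What remains is how far the bonds have come at the saddle point. A word on terms: by bond order is meant the Wiberg bond order in the IAO basis, by charge the IAO charge, at B3LYP-D3(BJ)/def2-SVP. For the hydrogen, the calculation finds that C1-H8 stands at 74% of its change in bond order at the transition state and that H8-C8 stands at 77% of its change in bond order. For the chain, C5-C2 stands at 52% of its change in bond order. Over all three, the three forming and breaking bonds have made 68% of their change in bond order on average. On the position of the transition state, the blind forecast that the transition state would be central does not hold: this is a late transition state.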